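What does this ring do, bond by bond, when it gives off dihydrogen?

Take the groups at the reacting atoms, as the drawing has them: `CN1[CH2:5][CH:7]=[C:9](C2OCCO2)[CH2:4]1>>Cn1[cH:5][cH:7][c:9](C2OCCO2)[cH:4]1.[H][H]`. The ring nitrogen carries a methyl group and is bonded to both C5 and C4. C4 is bonded to C9 as well, and C9 carries a dioxolane ring, attached through the carbon that stands between that ring's two oxygens.

As drawn, from left to right, this step is a loss of dihydrogen from a five-membered ring (a 1,4-elimination across the ring).

The left side is one molecule, a dihydropyrrole. C5 and C4 are its two methylene carbons, and C7, which bears one hydrogen, is joined to C9 by the one carbon-carbon double bond of the ring. The right side has two molecules: a pyrrole, and dihydrogen. H5-H4 is the new bond, and it joins a hydrogen that C5 carried to a hydrogen that C4 carried. Two bonds are gone: H5-C5 breaks, and C4-H4 breaks. On the product side, C5 and C4 each carry one hydrogen. The ring's carbon skeleton changes in the drawing as well: C5-C7 rises to a double bond, C9-C4 rises to a double bond, and C7-C9 drops to a single bond.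

By reaction energy is meant the difference between the separate, relaxed molecules of the two sides; electronic energies in the gas phase are used throughout; the geometries come from B3LYP-D3(BJ)/def2-SVP and stay the same at both levels.

From B3LYP/def2-SVP to B3LYP-D3(BJ)/def2-SVP this step's reaction energy goes from 3.1 kcal/mol to 4.7 kcal/mol, a shift of +1.6 kcal/mol.

For this class (210 counted steps), the shift has its median at +1.7 kcal/mol; +1.4 kcal/mol to +2.1 kcal/mol holds eight of ten; this step is among those counted and lies inside that span.

As to a further step of the class, the estimate of the reaction energy at B3LYP-D3(BJ)/def2-SVP is the value at B3LYP/def2-SVP plus 1.7 kcal/mol, usually to within 0.4 kcal/mol, as far as that span reaches from the median; the margin tells how well the one level can stand in for the other in this class, not how accurate either is.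

For this step the rule yields 3.1 kcal/mol plus 1.7 kcal/mol, that is 4.8 kcal/mol, where B3LYP-D3(BJ)/def2-SVP gives 4.7 kcal/mol, 0.1 kcal/mol away, inside the margin.

How often such an estimate holds was counted on some computed cases of the class; for further cases it may hold less often.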